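`CC(C)[C:3]1=[CH:2][C@@H:7](C)[O:9][C:1](=O)[CH2:5]1`

Bonds to break: C5-C1 and C7-O9, both in the ring. No bond forms between atoms that start out unbonded. The rest is a shift of bond order: C5-C3 rises to a double bond, C2-C7 rises to a double bond, O9-C1 rises to a double bond, and C3-C2 drops to a single bond.

The reactant, `CC(C)C1=C[C@@H](C)OC(=O)C1`, is a six-membered ring with one oxygen and one carbonyl group in it, so a cyclic ester. With labels it is `CC(C)[C:3]1=[CH:2][C@@H:7](C)[O:9][C:1](=O)[CH2:5]1`. Going round the ring: C1 is the carbonyl carbon, joined to the ring oxygen O9 and to the methylene carbon C5; C5 is joined to C3; C3 is doubly bonded to C2; C2 is joined to C7; and C7 is bonded to O9.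

Now the groups. C3 carries an isopropyl group and no hydrogen. C2 carries one hydrogen. C7 carries a methyl group and one hydrogen, and it is the one stereocentre of the ring. C5 carries two hydrogens. C1 carries the carbonyl oxygen, the one oxygen without a label.

Two molecules come out of the step. C1 and O9 leave with the carbonyl oxygen as carbon dioxide, `O=C=O`. The four carbons C5, C3, C2 and C7 stay joined in one chain as the diene `C=C(/C=C\C)C(C)C`, with labels `CC(C)[C:3](/[CH:2]=[CH:7]\C)=[CH2:5]`. In it C5 is a methylene end with its two hydrogens, C3 holds the isopropyl group at an inner position, C2 keeps its hydrogen, and C7 is the other end, with its hydrogen and its methyl group. The double bond at C7 is drawn in the (Z) form, with the methyl group and C3 on the same side, and the stereocentre at C7 is gone. The isopropyl group and the methyl group pass into the diene untouched.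

55 reactions that we have computed ourselves make up a card of this reaction's class: each, as drawn, a retro-hetero-Diels-Alder loss of carbon dioxide from a 3,6-dihydro-2-pyranone to a diene, each with a path that joins its two ends; all of them are computed here along the path that forms the new stereogenic double bond in the (Z) form, and start from a 3,6-dihydro-2-pyranone with groups at position 6 and on the double bond. The level is ωB97M-V/def2-TZVP//B3LYP-D3(BJ)/def2-SVP in the gas phase, the energies are electronic, and a barrier counts from the minimum at the reactant end of the path. Eight of ten barriers of the card lie between 42.1 kcal/mol and 50.2 kcal/mol; the median is 46.4 kcal/mol. Tried on its own members, each left out in turn, the median of the others misses the calculated barrier by 2.9 kcal/mol on the mean; 31% of these estimates lie within two kcal/mol. The card's estimate for this reaction, made without it, comes to 46.4 kcal/mol. Calculated, the barrier is 47.0 kcal/mol. Against the card's middle eight tenths this barrier lies inside the span. The estimate missed by 0.6 kcal/mol, too low; that is smaller than the card's mean error of 2.9 kcal/mol. At the saddle point, C5-C1: between 1.72 Å and 1.79 Å in eight of ten of the card's reactions, 1.76 Å by the card's estimate, 1.74 Å in the calculation; C7-O9: between 2.19 Å and 2.29 Å in eight of ten of the card's reactions, 2.25 Å by the card's estimate, 2.29 Å in the calculation. By how far its bonds have changed, this is a central transition state.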